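`Fc1c(F)c(F)c([N:9]=[N+:5]=[N-:8])c(F)c1F.CS(=O)(=O)[C:6]#[N:2]`

What does changing the group on N9 of the azide from pentafluorophenyl to ethyl do to the barrier and to the transition state of its ring closure with a sulfonyl nitrile?

Both reactions share the partner `CS(=O)(=O)[C:6]#[N:2]` and the azide chain of N9, N5 and N8; the pentafluorophenyl member runs as `Fc1c(F)c(F)c([N:9]=[N+:5]=[N-:8])c(F)c1F.CS(=O)(=O)[C:6]#[N:2]>>CS(=O)(=O)[c:6]1[n:9](-c2c(F)c(F)c(F)c(F)c2F)[n:5][n:8][n:2]1`. In each reaction two bonds form, N9-C6 and N8-N2, and a ring closes. C6 bears the methylsulfonyl group in both reactions, and that group stays on the ring in both products.

The one change is the group on N9: pentafluorophenyl in `[N-:8]=[N+:5]=[N:9]c1c(F)c(F)c(F)c(F)c1F`, ethyl in `CC[N:9]=[N+:5]=[N-:8]`. In the first azide N9 is bonded to a ring carbon flanked by two carbons that carry fluorine; in the second it is bonded to the methylene carbon of the ethyl group. N9 is one end of the new bond N9-C6, so the change sits directly on a reacting atom. What does this do to the barrier? What happens at N9-C6, and what at N8-N2, at the other end of the azide chain?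

Energies are given in electronic energy at ωB97M-V/def2-TZVP//B3LYP-D3(BJ)/def2-SVP in the gas phase and a barrier is counted from the separated molecules, unless something else is named. In the calculation, from the pentafluorophenyl member to the ethyl member the barrier in electronic energy above the separated molecules at ωB97M-V/def2-TZVP//B3LYP-D3(BJ)/def2-SVP in the gas phase goes down by 2.8 kcal/mol, from 15.8 kcal/mol to 13.0 kcal/mol.

Now the two transition states. The transition state is early in both members. By bond order is meant the Wiberg bond order in the IAO basis, at B3LYP-D3(BJ)/def2-SVP. Start with N9-C6, the bond on the atom that carries the group. The optimised structures have N9-C6 at 1.86 Å and N8-N2 at 2.27 Å at the transition state of the pentafluorophenyl member, and N9-C6 at 1.85 Å and N8-N2 at 2.36 Å at the transition state of the ethyl member. The two members are about the same in the N9-C6 distance and the mean share of their change in bond order that the two forming bonds have made, all at the transition state.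

Then N8-N2, at the terminal nitrogen of the azide. N8-N2 at the transition state of the ethyl member, 2.36 Å, is longer than that bond at the transition state of the pentafluorophenyl member, 2.27 Å. How evenly do the two forming bonds change? The synchronicity at the transition state of the pentafluorophenyl member, 0.76, is larger than that at the transition state of the ethyl member, 0.69. As for where the step ends, the reaction energy in electronic energy between the separate, relaxed molecules of the two sides at ωB97M-V/def2-TZVP//B3LYP-D3(BJ)/def2-SVP in the gas phase for the ethyl member, -44.1 kcal/mol, is lower than that for the pentafluorophenyl member, -36.5 kcal/mol.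

The two barriers appear once more in a second evaluation, where the barrier in electronic energy above the separated molecules at B3LYP-D3(BJ)/def2-SVP in the gas phase for the ethyl member, 4.3 kcal/mol, is lower than that for the pentafluorophenyl member, 8.6 kcal/mol.

And does the barrier go along with the N8-N2 distance at the transition state?

In this pair the lower barrier in electronic energy above the separated molecules at ωB97M-V/def2-TZVP//B3LYP-D3(BJ)/def2-SVP in the gas phase goes with the longer N8-N2 distance at the transition state.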